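Put this step on the board and read it with me: `C[C:1](/[CH:2]=[N:4]/c1cccc(C(F)(F)F)c1)=[N+:8]=[N-:9]>>C[c:1]1[cH:2][n:4](-c2cccc(C(F)(F)F)c2)[n:9][n:8]1`. The forecaster thought the new five-membered ring would release a great deal of energy. As drawn, from left to right, this step is a ring closure of an alpha-diazoimine to a 1,2,3-triazole.

Now read the structures with me, atom by atom. C1 carries the methyl group and is double-bonded to N8, the inner nitrogen of the diazo group. N9 stands at the end of that group. C2 is the imine carbon. N4 is the imine nitrogen, and it carries the aryl ring with the trifluoromethyl group. Follow the ring round on the right-hand side and you pass C1, C2, N4, N9 and N8. The new bond is N4-N9.

What would you make of that with nothing but the drawing? The forecaster reasoned that the closure would be a single concerted event. No other bond would be made or broken in that picture. The imine geometry should hold the N4 lone pair toward the end of the diazo group. The reactive arrangement around C1-C2 should be readily available. The methyl group on C1 should act as a mild donor. The aryl group on N4 would withdraw electrons, and the forecaster mistakenly thought that should make the closure somewhat easier, when such withdrawal makes N4 less nucleophilic and works against closure. The forecaster concluded that the driving force and the ready arrangement would hold the barrier down. It expected a central transition state for so strongly favoured a closure. N4-N9 should still be stretched at that point and should sit some way from its bonded length. The forecaster guessed a value for the barrier and for that distance. Write these down, because you will want them in a moment.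

So what does the calculation give, item by item? It locates a saddle point with a single imaginary frequency of 164i cm-1.

Where does the new bond stand? The optimised product has an N4-N9 distance of 1.35 Å at the product end of the path, and the saddle point has an N4-N9 distance of 2.28 Å at the transition state. The forecast of 2.05 Å for N4-N9 came out 0.23 Å too short.

Now turn to the bonds around the ring. By bond order is meant the Wiberg bond order in the IAO basis, by charge the IAO charge, at B3LYP-D3(BJ)/def2-SVP. How far has each one come at the saddle point? The optimised structure shows an N4-N9 bond order of 0.30 at the transition state, and N4-N9 stands at 20% of its change in bond order. Around the rest of the ring you can read a C2-C1 bond order of 1.24, an N4-C2 bond order of 1.62 and an N8-N9 bond order of 2.23. The blind forecast that the transition state would be central does not hold: this is an early transition state.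

That leaves the energies, so let us fix the terms. The level is ωB97M-V/def2-TZVP//B3LYP-D3(BJ)/def2-SVP in the gas phase and the energies are given in electronic energy, unless something else is named; a barrier is counted from the minimum at the reactant end of the path. What does the whole closure release? In the calculation you get a reaction energy of -24.7 kcal/mol in electronic energy between the minima at the two ends of the path at ωB97M-V/def2-TZVP//B3LYP-D3(BJ)/def2-SVP in the gas phase.

What does a change of surroundings do to the climb? Take the polar case on your list. Going from the gas phase to the SMD (solvation model based on density) continuum model of acetonitrile at B3LYP-D3(BJ)/def2-SVP, in electronic energy, moves the barrier, counted from the minimum at the reactant end of the path, by 0.2 kcal/mol, which counts as about the same. Now take the nonpolar case. Going from the gas phase to the SMD (solvation model based on density) continuum model of toluene at B3LYP-D3(BJ)/def2-SVP, in electronic energy, moves the barrier, counted from the minimum at the reactant end of the path, by 0.2 kcal/mol, which counts as about the same.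

And how high is the climb itself, method by method? With the saddle point and the minima on both sides kept as optimised at B3LYP-D3(BJ)/def2-SVP, the barrier in electronic energy above the minimum at the reactant end of the path in the gas phase comes to 6.9 kcal/mol at B3LYP-D3(BJ)/def2-SVP, 11.4 kcal/mol at M06-2X/def2-TZVP, 7.1 kcal/mol at PBE0-D3(BJ)/def2-SVP, 8.2 kcal/mol at PBE0-D3(BJ)/def2-TZVP and 9.1 kcal/mol at ωB97M-V/def2-TZVP. The blind forecast of 12.0 kcal/mol for the barrier in electronic energy above the minimum at the reactant end of the path at ωB97M-V/def2-TZVP//B3LYP-D3(BJ)/def2-SVP in the gas phase came out 2.9 kcal/mol too high.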